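Take `[CH2:7]=[N+:2]=[N-:6].Fc1cc(F)cc([C:8]#[CH:5])c1>>Fc1cc(F)cc([C:8]2=[CH:5][CH2:7][N:2]=[N:6]2)c1` and ask what has to be made and what has to give way. Two bonds must form: C7-C5 closes between the methylene carbon of the diazo end and the terminal alkyne carbon, and N6-C8 closes between the end nitrogen and the alkyne carbon that carries the aryl ring. Does any bond come apart entirely? In the drawing, none does. C7-N2 drops to a single bond, and C5-C8, drawn triple on the left, stands double on the right.

As drawn, from left to right, this step is a 1,3-dipolar cycloaddition of a diazo compound to an alkyne.

What has to be known before any number means something? Where the structures come from, for a start: the saddle point and the minima on both sides were optimised at B3LYP-D3(BJ)/def2-SVP, and every other level here is a single point on those geometries. How high is the barrier, what is the reaction energy, and by how much do these numbers differ from level to level?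

A convention comes next: energies are given in electronic energy at B3LYP-D3(BJ)/def2-SVP in the gas phase, unless something else is named, and a barrier is counted from the separated molecules. Starting with the level that supplied the structures, the calculation gives an 11.6 kcal/mol barrier at B3LYP-D3(BJ)/def2-SVP in the gas phase, in electronic energy, above the separated molecules. For the step as a whole, it returns a reaction energy of -56.6 kcal/mol at B3LYP-D3(BJ)/def2-SVP in the gas phase, in electronic energy, between the separate, relaxed molecules of the two sides.

Does a second functional on the same basis set give the same numbers? On those geometries, the answer is a 10.6 kcal/mol barrier at PBE0-D3(BJ)/def2-SVP//B3LYP-D3(BJ)/def2-SVP in the gas phase, in electronic energy, above the separated molecules. For the step as a whole, it yields a reaction energy of -65.7 kcal/mol at PBE0-D3(BJ)/def2-SVP//B3LYP-D3(BJ)/def2-SVP in the gas phase, in electronic energy, between the separate, relaxed molecules of the two sides.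

And with a different functional and a different basis set at once? On the same geometries, the climb comes out as a 15.5 kcal/mol barrier at ωB97M-V/def2-TZVP//B3LYP-D3(BJ)/def2-SVP in the gas phase, in electronic energy, above the separated molecules. Beside it stands a reaction energy of -58.3 kcal/mol at ωB97M-V/def2-TZVP//B3LYP-D3(BJ)/def2-SVP in the gas phase, in electronic energy, between the separate, relaxed molecules of the two sides.

How large is the shift in the barrier against the level of the structures? From B3LYP-D3(BJ)/def2-SVP to ωB97M-V/def2-TZVP//B3LYP-D3(BJ)/def2-SVP the barrier, counted from the separated molecules, rises by 3.9 kcal/mol; both barriers are in electronic energy in the gas phase.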